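A: Take `[CH2:7]1O[C@H]([C@H](O)[C@:2]1([O:4][C:1](=[O:5])C)CO)OC[C@H]1O[C@H]([C@@H]([C@@H](O)[C@@H]1O)O)Oc1c(OC)cc(cc1)CO>>[C@H]1(Oc2ccc(cc2OC)CO)[C@H](O)[C@H]([C@@H]([C@H](O1)CO[C@H]1[C@H](O)[C:2](CO)=[CH:7]O1)O)O.C[C:1](=[O:4])[OH:5]`. The forecaster pictured O5 reaching across to pull H7 off C7 during the break of C2-O4.

B: This is a loss of acetic acid from an acetate. What does C2 carry?

A: C2 bears O4 of the acetate, a hydroxymethyl group, C7 and a hydroxyl-bearing ring carbon. C7 carries the ring oxygen of a five-membered ring. In the products C7 and C2 share a double bond, C1-O4 has become double and C1-O5 single, and the former H7 sits on O5 in acetic acid.

B: How did the forecaster weigh the two breaking bonds?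

A: It reasoned that C2-O4 would stretch well beyond the progress of the proton transfer. It pictured an ion-pair character at the saddle point, with positive charge at C2 and an acetate-like fragment.

B: And what did that mean for the height of the barrier?

A: The forecaster judged that tertiary C2 would favour this polarisation and lower the barrier. It argued that the two hydroxyl-bearing carbon neighbours of C2 would withdraw electron density and destabilise the developing cation somewhat. It thought the ring oxygen on C7 should help modestly through enol ether stabilisation of the forming double bond. It concluded that the barrier would lie near that of a simple tertiary acetate or slightly above it.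

B: And its picture of the two lengths?

A: The forecaster expected C2-O4 to be strongly elongated. It expected C7-H7 to be moderately stretched, with the proton closer to carbon than to O5.

B: Then to the calculation.

A: Barriers start from the minimum at the start of the path, in gas-phase electronic energy. A neural network potential named OrbMol v2 supplied the geometries and energies. The potential was trained to match ωB97M-V/def2-TZVPD. Every electronic energy carries a correction from a small network taught on related steps at the potential's target DFT level.

B: How high does the barrier come out?

A: The computation finds a 49.0 kcal/mol barrier. The blind forecast of 40.0 kcal/mol for the barrier ended up 9.0 kcal/mol too low. The barrier is that of one initial conformer.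

B: And the energy of the whole step?

A: The balance is a -7.6 kcal/mol reaction energy, between the two end minima, where the products stay together as one complex.

B: What do the bonds look like at the transition state?

A: The bond orders are Wiberg values, by GFN2-xTB. The hydrogen's new partner comes with a bond order of 0.34 for O5-H7 at the saddle point, alongside O5-H7 measuring 1.35 Å at the saddle. Acetic acid has an O5-H7 length of 1.00 Å at the product end.

B: And around the acetate carbon?

A: The computed structure carries a bond order of 1.41 for C1-O5 at the saddle point and a bond order of 1.47 for O4-C1.

B: The ring?

A: Here the calculation returns a bond order of 1.35 for C7-C2.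

B: Now C2-O4.

A: This bond comes with a bond order of 0.26 for C2-O4. The optimised structures have a C2-O4 separation of 1.46 Å at the start of the path and C2-O4 measuring 2.10 Å in the transition state. The guess of 2.30 Å for C2-O4 was 0.20 Å too long.

B: And C7-H7?

A: Its computed value is a bond order of 0.48 for C7-H7. In the geometries we find C7-H7 of length 1.09 Å at the reactant end and C7-H7 measuring 1.28 Å in the transition structure. The forecast of 1.28 Å for C7-H7 proved right to the printed digit. Zero-point energy is not part of the electronic energies, and a hydrogen moves in this step. The drawing leaves out a hydrogen bond from the former H7 to a hydroxyl oxygen, present at the end. The drawing leaves out a hydrogen bond from a hydroxyl hydrogen to O4, present at the end. A hydrogen bond that is not drawn joins a hydroxyl hydrogen to O5 at the start.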